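A: Read the reactant `C/[CH:3]=[C:5](\C)O[C:2](N)=[CH2:9]` as drawn. C2 carries an amino group and a double bond to the methylene carbon C9. An ether oxygen ties C2 to C5. C5 carries a methyl group and a double bond to C3, and C3 carries a methyl group and one hydrogen.

B: Two double bonds on one oxygen, then. Where is the fork?

A: In channel 1, `C/[CH:3]=[C:5](\C)O[C:2](N)=[CH2:9]>>C[C@H:3]1[CH2:9][C@@:2]2(N)O[C@@:5]21C`, C2-C5 forms and C3-C9 forms. C2-C9 drops to a single bond and C5-C3 drops to a single bond. The product has a four-membered carbon ring sharing an edge with a three-membered ring that holds the oxygen.

B: And channel 2?

A: That is `C/C=[C:5](\C)[O:7][C:2](N)=[CH2:9]>>C/C=[C:5](\C)[CH2:9][C:2](N)=[O:7]`. C5-C9 forms and C5-O7 breaks. C2-O7 rises to a double bond and C2-C9 drops to a single bond, which leaves an amide. In each channel the reacting atoms make a ring of four at the saddle point.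

B: What would one expect from the drawings alone?

A: The forecaster reasoned that two alkenes adding face to face should be orbitally disfavoured. It reasoned that charge separation would be poorly stabilised in the gas phase. The forecaster thought that the fused bicyclic product would burden the transition state of channel 1. For channel 2 the forecaster argued that the shift should also be a forbidden one, but that the amino group would push electron density from C9 toward C5. It reasoned that the carbonyl group of the product would provide a thermodynamic pull. The forecaster expected that channel 2 would have the lower barrier.

B: Before charges, define your terms.

A: Here by bond order is meant the Wiberg bond order in the IAO basis, by charge the IAO charge, at B3LYP-D3(BJ)/def2-SVP on the data set's geometries. The geometry of channel 1 has lengths of 2.34 Å for C2-C5 and 1.98 Å for C3-C9 at the transition state of channel 1. On these two bonds: at the transition state of channel 1, C2-C5 is less advanced than C3-C9. The calculation also gives a charge of 0.32 e on C5 at the transition state of channel 1 and a charge of -0.22 e on C3. As to position, the transition state of channel 1 is early.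

B: Now the other saddle point.

A: The calculation gives lengths of 2.18 Å for C5-C9 and 1.84 Å for C5-O7 at the transition state of channel 2. It puts a charge of -0.52 e on C9 and a charge of -0.44 e on O7. As to position, the transition state of channel 2 is central.

B: Energies next, with the convention stated.

A: The convention is that what follows is electronic energy at B3LYP-D3/TZVP in the gas phase wherever nothing else is named, with each barrier counted from the reactant as the data set optimised it on its own. The energies are the RGD1 data set's own, at B3LYP-D3/TZVP; the set assigned each saddle point to its reaction with a trained classifier and reports no path followed from any of them at a DFT level; bond orders and charges are ours, at B3LYP-D3(BJ)/def2-SVP on the data set's geometries. On the two product sides: the reaction energy in electronic energy at B3LYP-D3/TZVP in the gas phase (between the molecules of the two sides, each as the data set optimised it on its own) on channel 2, -32.5 kcal/mol, is lower than that on channel 1, 14.8 kcal/mol.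

B: And which barrier is where?

A: On that question, the blind forecast that channel 2 would have the lower barrier holds: the barrier in electronic energy at B3LYP-D3/TZVP in the gas phase (above the reactant as the data set optimised it on its own) on channel 2, 58.7 kcal/mol, is lower than that on channel 1, 69.4 kcal/mol. By the calculation, the barrier in electronic energy at B3LYP-D3/TZVP in the gas phase (above the reactant as the data set optimised it on its own) of channel 2 lies 10.7 kcal/mol below that of channel 1. By these numbers, channel 2 is favoured over channel 1, of the channels that the data set holds from this reactant.

B: And the size of the gap?

A: On the gap: the blind forecast of 8.0 kcal/mol for the gap by which channel 2 would lie below the other, both barriers taken in electronic energy at B3LYP-D3/TZVP in the gas phase (above the reactant as the data set optimised it on its own), came out 2.7 kcal/mol too small.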